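A: Take `C[S@@:2](=[O:3])[CH2:5]/[CH:1]=[CH:4]/c1ccccc1F>>C[S:2][O:3][C@@H:4](c1ccccc1F)[CH:1]=[CH2:5]`: C4-O3 has to form and C5-S2 has to break.

B: What else changes in the drawing?

A: C1-C5 rises to a double bond, C4-C1 drops to a single bond, and S2-O3 drops to a single bond. Oxygen stays on sulfur, and the sulfur keeps its methyl group while it gives up C5. The fluorinated benzene ring stays on C4.

A: As drawn, from left to right, this step is a [2,3]-sigmatropic rearrangement of an allylic sulfoxide or selenoxide (the Mislow-Evans type).

B: And what shape do the reacting atoms take at the saddle point?

A: O3, S2, C5, C1 and C4 form a ring of five atoms at the transition state.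

B: Then here is what stays open. How high is that saddle point? Does its height change with the kind of energy we quote? From which zero do we count it? And where does the step end?

A: Unless the sentence names something else, read every energy as electronic energy at ωB97M-V/def2-TZVP on geometries from B3LYP-D3(BJ)/def2-SVP in the gas phase and every barrier as measured from the reactant at its lowest located minimum. For the saddle point itself, the calculation finds a barrier of 25.3 kcal/mol in electronic energy above the reactant at its lowest located minimum at ωB97M-V/def2-TZVP//B3LYP-D3(BJ)/def2-SVP in the gas phase.

B: That is the bare electronic energy. What comes with the zero-point term?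

A: That term brings a barrier of 24.4 kcal/mol in electronic energy with zero-point energy above the reactant at its lowest located minimum at ωB97M-V/def2-TZVP//B3LYP-D3(BJ)/def2-SVP in the gas phase.

B: And the enthalpy?

A: Here the step has a barrier of 24.1 kcal/mol in enthalpy above the reactant at its lowest located minimum at ωB97M-V/def2-TZVP//B3LYP-D3(BJ)/def2-SVP in the gas phase.

B: Now the free energy. What are we quoting there?

A: The free energy of activation is the difference in Gibbs free energy between the transition state and the reactant, the quantity that enters the rate of the step. The harmonic treatment comes to a barrier of 25.6 kcal/mol in free energy (harmonic, 1 atm) above the reactant at its lowest located minimum at ωB97M-V/def2-TZVP//B3LYP-D3(BJ)/def2-SVP in the gas phase.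

B: What of the low modes?

A: Treated after Grimme, they leave a barrier of 25.0 kcal/mol in free energy (low modes after Grimme, 1 atm) above the reactant at its lowest located minimum at ωB97M-V/def2-TZVP//B3LYP-D3(BJ)/def2-SVP in the gas phase.

B: And the standard state?

A: The harmonic treatment at the molar state carries a barrier of 25.6 kcal/mol in free energy (harmonic, 1 M) above the reactant at its lowest located minimum at ωB97M-V/def2-TZVP//B3LYP-D3(BJ)/def2-SVP in the gas phase. The Grimme treatment at the molar state carries a barrier of 25.0 kcal/mol in free energy (low modes after Grimme, 1 M) above the reactant at its lowest located minimum at ωB97M-V/def2-TZVP//B3LYP-D3(BJ)/def2-SVP in the gas phase.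

B: Now the zero. Are there partners to separate?

A: One molecule rearranges here, so the count starts from that molecule.

B: And counted from the minimum at the reactant end of the path?

A: From there the saddle point stands at a barrier of 25.3 kcal/mol in electronic energy above the minimum at the reactant end of the path at ωB97M-V/def2-TZVP//B3LYP-D3(BJ)/def2-SVP in the gas phase.

B: Where does the step lead?

A: The step shows a reaction energy of 4.2 kcal/mol in electronic energy between the minima at the two ends of the path at ωB97M-V/def2-TZVP//B3LYP-D3(BJ)/def2-SVP in the gas phase. It also shows a reaction energy of -3.5 kcal/mol in electronic energy between the minima at the two ends of the path at B3LYP-D3(BJ)/def2-SVP in the gas phase.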